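Six atoms carry every change in `CO[C:4]([O:9][C@H:7](Cl)[CH:1]=[CH2:2])=[CH2:8]>>CO[C:4](=[O:9])[CH2:8][CH2:2]/[CH:1]=[CH:7]\Cl`: C2, C1, C7, O9, C4 and C8, joined in that order in the reactant `[CH2:2]=[CH:1][C@@H:7](Cl)[O:9][C:4](=[CH2:8])OC`. The chain begins at the vinyl methylene C2 and ends at the methylene C8 on C4, the carbon that also holds the methoxy group. C7 bears the chlorine and is linked to O9. To reach the product `CO[C:4](=[O:9])[CH2:8][CH2:2]/[CH:1]=[CH:7]\Cl`, the two chain ends must join, so C8-C2 forms, and in the same step O9-C7 breaks. The bonds between them shift by one place. C4-O9 rises to a double bond and becomes the ester carbonyl, and C7-C1 rises to a double bond that now carries the chlorine. C8-C4 drops to a single bond, and C1-C2 drops to a single bond. At the saddle point the reacting atoms form a ring of six atoms in a chair shape. The saddle point and the minima on both sides were optimised at B3LYP-D3(BJ)/def2-SVP in the gas phase; every other level enters as a single point on those geometries. How high does this saddle point lie, and by how much does the answer depend on the level that is named with it? One convention comes before the energies: barriers are counted from the reactant at its lowest located minimum; unless something else is named they are given in electronic energy, in the gas phase, at B3LYP-D3(BJ)/def2-SVP. For the geometry's own level the calculation gives a barrier of 24.1 kcal/mol in electronic energy above the reactant at its lowest located minimum at B3LYP-D3(BJ)/def2-SVP in the gas phase. The step as a whole has a reaction energy in electronic energy between the separate, relaxed molecules of the two sides at B3LYP-D3(BJ)/def2-SVP in the gas phase that comes to -35.2 kcal/mol. What do the remaining three levels make of the same stationary points? Side by side, on the geometries optimised at B3LYP-D3(BJ)/def2-SVP, the saddle point's and those of the minima on both sides, the barrier in electronic energy above the reactant at its lowest located minimum in the gas phase comes to 24.1 kcal/mol at B3LYP-D3(BJ)/def2-SVP, 26.2 kcal/mol at PBE0-D3(BJ)/def2-TZVP, 29.7 kcal/mol at ωB97M-V/def2-TZVP and 30.3 kcal/mol at ωB97X-D/def2-SVP. Taken one level at a time, in electronic energy in the gas phase, the change from B3LYP-D3(BJ)/def2-SVP to PBE0-D3(BJ)/def2-TZVP//B3LYP-D3(BJ)/def2-SVP raises the barrier, counted from the reactant at its lowest located minimum, by 2.0 kcal/mol. This level also yields a reaction energy in electronic energy between the separate, relaxed molecules of the two sides at PBE0-D3(BJ)/def2-TZVP//B3LYP-D3(BJ)/def2-SVP in the gas phase that comes to -36.7 kcal/mol. Next, in electronic energy in the gas phase, the change from B3LYP-D3(BJ)/def2-SVP to ωB97M-V/def2-TZVP//B3LYP-D3(BJ)/def2-SVP raises the barrier, counted from the reactant at its lowest located minimum, by 5.6 kcal/mol. The energy of the step is then a reaction energy in electronic energy between the separate, relaxed molecules of the two sides at ωB97M-V/def2-TZVP//B3LYP-D3(BJ)/def2-SVP in the gas phase that comes to -35.8 kcal/mol. For the remaining level, in electronic energy in the gas phase, the change from B3LYP-D3(BJ)/def2-SVP to ωB97X-D/def2-SVP//B3LYP-D3(BJ)/def2-SVP raises the barrier, counted from the reactant at its lowest located minimum, by 6.2 kcal/mol. Its single points on the two minima lead to a reaction energy in electronic energy between the separate, relaxed molecules of the two sides at ωB97X-D/def2-SVP//B3LYP-D3(BJ)/def2-SVP in the gas phase that comes to -37.9 kcal/mol.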